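The forecaster in this case saw the drawn structures, the bonds that change, the level and the medium; it saw no energy, length or charge from the calculation. The step as drawn is `CCO[C:5](OCC)=[C:3]=O.C[C:8]#[CH:1]>>CCO[C:5]1(OCC)[C:3](=O)[C:8](C)=[CH:1]1`. As drawn, from left to right, this step is a [2+2] cycloaddition of a ketene with an alkyne to a cyclobutenone. Partner A is `CCO[C:5](=[C:3]=O)OCC`, which bears C3 and C5, and partner B is `[CH:1]#[C:8]C`, which bears C1 and C8. In the drawing, C3 is the central carbon of the ketene, bonded to the oxygen and to C5, and C5 carries the two ethoxy groups. C8 carries the methyl group, and C1 is the terminal alkyne carbon. The bonds C3-C8 and C5-C1 form in the drawing. The drawn product holds a four-membered ring.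

The forecaster reasoned that C3 should be the natural point of attack for the pi electrons of the alkyne. It expected C3-C8 to be far along at the transition state. It expected C5-C1 to lag, because C5 would have to rehybridize and the alkyne would have to twist toward the ketene. The forecaster reasoned that the ethoxy groups on C5 would push electron density into the ketene and make C3 a weaker electrophile. It expected the methyl group on C8 to help a little by stabilizing positive character on the alkyne. The forecaster judged the alkyne a poorly activated partner with a stiff triple bond. The forecaster inferred its figure for the barrier from these points. The forecaster pictured C3-C8 as the shorter contact at the transition state, and it pictured C5-C1 as a much longer one. The forecaster concluded that one advanced bond and one hardly begun would put the geometry midway between reactants and product, and it concluded that the transition state would be central.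

Barriers are counted from the separated molecules; unless something else is named they are given in electronic energy, in the gas phase, at ωB97M-V/def2-TZVP//B3LYP-D3(BJ)/def2-SVP. Across the step, the computed balance is a reaction energy in electronic energy between the separate, relaxed molecules of the two sides at ωB97M-V/def2-TZVP//B3LYP-D3(BJ)/def2-SVP in the gas phase that comes to -59.9 kcal/mol. For the climb to the saddle point, the calculation gives a barrier of 8.9 kcal/mol in electronic energy above the separated molecules at B3LYP-D3(BJ)/def2-SVP in the gas phase. That figure can be taken apart into the cost of deforming each partner and the attraction between them. The 17.0 kcal/mol of electronic energy to distort partner A, the 3.4 kcal/mol of electronic energy to distort partner B and the electronic interaction energy of -11.5 kcal/mol between them add up to the barrier of 8.9 kcal/mol in electronic energy above the separated molecules at B3LYP-D3(BJ)/def2-SVP in the gas phase. The orbitals of the separated partners offer a further view of the encounter: the gap from the HOMO of partner A to the LUMO of partner B at B3LYP-D3(BJ)/def2-SVP, 7.0 eV, is larger than the gap from the HOMO of partner B to the LUMO of partner A at B3LYP-D3(BJ)/def2-SVP, 5.9 eV. The figure to carry forward for the step is a barrier of 13.6 kcal/mol in electronic energy above the separated molecules at ωB97M-V/def2-TZVP//B3LYP-D3(BJ)/def2-SVP in the gas phase. The blind forecast of 31.0 kcal/mol for the barrier in electronic energy above the separated molecules at ωB97M-V/def2-TZVP//B3LYP-D3(BJ)/def2-SVP in the gas phase lies 17.4 kcal/mol over the calculated value.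

Next comes the geometry of the saddle point. The optimised structure has a C3-C8 distance of 1.96 Å at the transition state. The forecast of 1.90 Å for C3-C8 is 0.06 Å shorter than the calculated value and counts as a hit. The other new bond appears as a C5-C1 distance of 2.79 Å. The forecast of 2.55 Å for C5-C1 is 0.24 Å shorter than the calculated value. For scale, the closed ring has a C5-C1 distance of 1.53 Å at the product end of the path and a C3-C8 distance of 1.50 Å.

The look of the transition state is a matter of electronic structure as well as distance. The charges are IAO charges and the bond orders are of Wiberg's kind, in the IAO basis, at B3LYP-D3(BJ)/def2-SVP. The new contacts carry a bond order of 0.35 for C3-C8 at the transition state and a bond order of 0.09 for C5-C1. Within the partners, the structure retains a bond order of 1.45 for C5-C3 and a bond order of 2.47 for C8-C1. Between the partners, partner B has given up 0.17 e of charge at the transition state, and partner A has taken up 0.17 e of charge at the transition state. On the scale of the whole path, C3-C8 stands at 34% of its change in bond order at the transition state, and C5-C1 stands at 9% of its change in bond order. The two forming bonds have made 21% of their change in bond order on average. The blind forecast that the transition state would be central does not hold: the transition state is early.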